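`C[C:8]#[N+:2][CH2-:1].Fc1ccc([C:5]#[CH:9])cc1>>C[C:8]1=[N:2][CH2:1][CH:9]=[C:5]1c1ccc(F)cc1`

`C[C:8]#[N+:2][CH2-:1].CC(C)(C)[C:5]#[CH:9]>>CC(C)(C)[C:5]1=[CH:9][CH2:1][N:2]=[C:8]1C`

Taken from left to right as drawn, each of the two reactions is a 1,3-dipolar cycloaddition of a nitrile ylide to an alkyne.

Both the 4-fluorophenyl member and the tert-butyl member start from one and the same nitrile ylide, `[CH2-:1][N+:2]#[C:8]C`: a methyl group on C8, C8 triple-bonded to N2, and N2 joined to C1, a methylene end. N2 carries the plus charge and C1 the minus. Its partner on the left-hand side is a terminal alkyne with the triple bond C5-C9, where C9 carries a hydrogen and C5 carries the group. On the right-hand side of each reaction stands one neutral molecule with a five-membered ring of C8, N2, C1, C9 and C5. The new bonds are C8-C5 and C1-C9. The triple bond C5-C9 is a double bond on the right, and the triple bond between N2 and C8 is a double bond there as well. No bond is lost outright. The one thing changed is the group on C5: a 4-fluorophenyl group in one member, a tert-butyl group in the other. On both sides it sits directly on C5, an atom whose bonds change: on an alkyne carbon on the left, on a ring carbon bonded to C8 on the right. The fluorine of the 4-fluorophenyl group is further off, para to the bond to C5.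

The four numbers rest on the structures optimised at B3LYP-D3(BJ)/def2-SVP; either member's reaction energy is a difference between the separate, relaxed molecules of the two sides: right-hand side less left-hand side; what is compared throughout is the electronic reaction energy in the gas phase; lower means further towards the negative; at 1.0 kcal/mol or less apart, two reaction energies are too close to call. The 4-fluorophenyl member has a reaction energy of -92.0 kcal/mol at B3LYP-D3(BJ)/def2-SVP, the tert-butyl member one of -91.0 kcal/mol; neither is named as the lower, since 1.0 kcal/mol is too close to call. At B3LYP-D3(BJ)/def2-TZVP the reaction energy of the 4-fluorophenyl member is -86.7 kcal/mol and that of the tert-butyl member -85.2 kcal/mol, so that the 4-fluorophenyl member lies 1.5 kcal/mol lower. The tert-butyl member's reaction energy less the 4-fluorophenyl member's equals the energy of an exchange on paper, in which the tert-butyl member's reaction runs forwards and the 4-fluorophenyl member's backwards. The 4-fluorophenyl member's reaction energy shifts by +5.3 kcal/mol between B3LYP-D3(BJ)/def2-SVP and B3LYP-D3(BJ)/def2-TZVP; the tert-butyl member's shifts by +5.8 kcal/mol; the difference reads +1.0 kcal/mol at B3LYP-D3(BJ)/def2-SVP and +1.5 kcal/mol at B3LYP-D3(BJ)/def2-TZVP and so changes by 0.5 kcal/mol. Within the class (330 counted pairs from 305 reactions), one reaction energy shifts by 5.7 kcal/mol and a pair's difference by 0.3 kcal/mol (median sizes); in eight pairs out of ten the difference changes by 0.6 kcal/mol at most; a lower member is named at B3LYP-D3(BJ)/def2-SVP in 193 pairs; at B3LYP-D3(BJ)/def2-TZVP that member stays lower in 174, gives way in none, and the call is too close in 19; the pairs counted for the class include this pair. If a pair is a new one of this class, the difference at B3LYP-D3(BJ)/def2-TZVP can be put equal to the one at B3LYP-D3(BJ)/def2-SVP, a rule that is off by 0.6 kcal/mol or less eight times out of ten; the lower member stays the lower in 174 of 193 pairs that can be ranked; single reaction energies are shifted at least twice as much, 5.7 kcal/mol against 0.3 kcal/mol in the median; the 0.6 kcal/mol reflects how the differences scatter, not how accurate either level is. This pair's own difference changes by 0.5 kcal/mol between the two settings, within the rule's 0.6 kcal/mol; no ranking can be given at B3LYP-D3(BJ)/def2-SVP; at B3LYP-D3(BJ)/def2-TZVP the 4-fluorophenyl member is the lower.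

How often such an estimate holds was counted on some computed cases of the class; for further cases it may hold less often.

On the same geometries the more reliable ωB97M-V/def2-TZVP gives reaction energies of -95.9 kcal/mol for the 4-fluorophenyl member and -94.3 kcal/mol for the tert-butyl member.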